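Let me work this forward, one commitment at a time. The drawing shows `C[C@@:5]1(c2cc(F)cc(F)c2)[CH2:2][C:7](=O)[O:9]1`, a four-membered lactone. The forecaster could see that drawing and the list of bonds that change. It could see no number from the calculation. I start from the same place. The drawn ring has four atoms. It runs C5, C2, C7, O9. C5 carries a methyl group and an aryl ring with two fluorines. C7 is the carbonyl carbon. C2-C7 breaks and C5-O9 breaks. C2-C5 rises to a double bond. O9-C7 rises to a double bond. The alkene `C=C(C)c1cc(F)cc(F)c1` remains, and carbon dioxide, `O=C=O`, departs.

Now I follow the forecaster. The forecaster reasoned that the step would run as one concerted event with the two breaks unequal. It reasoned that loss of O9 from C5 would build cationic character on a tertiary benzylic carbon. It expected the methyl and aryl groups to stabilize that charge. It expected O9 to carry the negative charge in a carboxylate-like fragment. So C5-O9 should be the bond that has stretched further at the transition state, and C2-C7 should have stretched less. The forecaster expected the two fluorines to blunt the help of the aryl ring and to push the barrier up. The forecaster expected a strongly exergonic step, and it reasoned that this would pull the transition state toward the reactant side. It reasoned that one bond already long would pull the other way. The forecaster concluded that the transition state would be central. It concluded with one figure for the barrier and one for each breaking bond.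

I turn to the calculation. What follows is free energy (low modes after Grimme, 1 M) at ωB97X-D/def2-TZVP on geometries from B3LYP-D3(BJ)/def2-SVP in the gas phase wherever nothing else is named, with each barrier counted from the minimum at the reactant end of the path. How high is the climb? The calculation gives a barrier in free energy (low modes after Grimme, 1 M) above the minimum at the reactant end of the path at ωB97X-D/def2-TZVP//B3LYP-D3(BJ)/def2-SVP in the gas phase that comes to 35.3 kcal/mol. The blind forecast of 32.0 kcal/mol for the barrier in free energy (low modes after Grimme, 1 M) above the minimum at the reactant end of the path at ωB97X-D/def2-TZVP//B3LYP-D3(BJ)/def2-SVP in the gas phase lies 3.3 kcal/mol under the calculated value. The whole step comes with a -16.1 kcal/mol reaction energy in free energy (low modes after Grimme, 1 M) between the minima at the two ends of the path at ωB97X-D/def2-TZVP//B3LYP-D3(BJ)/def2-SVP in the gas phase.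

Geometry is my next stop. I take the carbon-oxygen bond of the ring. The optimised structures have C5-O9 measuring 1.48 Å at the reactant end of the path, then C5-O9 measuring 2.26 Å at the transition state. The forecast of 2.15 Å for C5-O9 is 0.11 Å shorter than the calculated value and counts as a hit. I commit to the same check on the carbon-carbon bond that breaks. Here the structures have C2-C7 measuring 1.52 Å at the reactant end of the path, then C2-C7 measuring 1.71 Å at the transition state. The forecast of 1.85 Å for C2-C7 is 0.14 Å longer than the calculated value and counts as a hit.

Lengths are settled, so I move to the electrons. The bond orders are of Wiberg's kind, in the IAO basis and the charges are IAO charges, at B3LYP-D3(BJ)/def2-SVP. The saddle point carries a bond order of 0.15 for C5-O9 at the transition state and a bond order of 0.65 for C2-C7. The two remaining bonds on the list show a bond order of 1.19 for C2-C5 and a bond order of 1.49 for O9-C7. Where does each breaking bond stand on its way? C5-O9 has covered 84% of the way to its product bond order. C2-C7 has covered 32% of the way to its product bond order. Along the path C5-O9 changes before C2-C7, and the path has a single stage. The saddle point has a synchronicity of 0.55 at the transition state. One question remains: where on the path does the saddle point lie? The two breaking bonds have made 58% of their change in bond order on average at the transition state. The blind forecast that the transition state would be central holds: the saddle point is central.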